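Notes to self on a blind forecast and how it compares with the calculation. What the forecaster could see: the two drawn reactants, the drawn product, the bonds that change, and the method and medium. What it could not see: any energy, any length, any bond order.

The structures, to start. Partner A is `[CH2:6]=[CH:1]/[CH:3]=[CH:7]/OC`, which bears C1, C3, C6 and C7, and partner B is `C=CC(=O)[CH:9]=[CH2:2]`, which bears C2 and C9. The labelled reaction is `CO/[CH:7]=[CH:3]/[CH:1]=[CH2:6].C=CC(=O)[CH:9]=[CH2:2]>>C=CC(=O)[C@H:9]1[C@H:7](OC)[CH:3]=[CH:1][CH2:6][CH2:2]1`. In partner A a methoxy group sits on C7, and C6 is the methylene end of the four-carbon chain. In partner B the carbonyl carbon is bonded to C9, and C2 is the methylene end of that vinyl group. C6-C2 forms and C7-C9 forms, so a six-membered carbocycle closes, with the methoxy group and the acyl group on neighbouring ring carbons. C1-C3 rises to a double bond. C6-C1 drops to a single bond, C3-C7 drops to a single bond, and C2-C9 drops to a single bond. The shape is the exo one, with the enone s-cis, and the reacting atoms form a ring of six atoms.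

Now the forecast. The forecaster reasoned that the methoxy group would push electron density toward the far end of its chain, at C6. It reasoned that the carbonyl group would polarise the vinyl group of the other molecule. From this uneven polarisation the forecaster expected a transition state in which the two new bonds are unequally developed. The forecaster thought that C6-C2 would carry the charge transfer and should therefore be the shorter of the two. C7-C9 was expected to stay the longer one. For the barrier, the forecaster argued that the methoxy group and the conjugated ketone should keep it accessible, and that the cost of bringing two molecules together should be added on top. Both new bonds were expected to be still well above their final lengths, and given the unequal bonds and the electronic activation the forecaster judged that the transition state would be early.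

On to the calculation, geometry before anything else. The optimised saddle point has a single imaginary frequency of 463i cm-1, and the path has a single stage. It shows C6-C2 at 2.00 Å at the transition state. On this contact, the forecast of 2.10 Å for C6-C2 is 0.10 Å longer than the calculated value and counts as a hit. The other new bond comes out as C7-C9 at 2.71 Å. The forecast of 2.55 Å for C7-C9 is 0.16 Å shorter than the calculated value. For reference, the finished ring has C6-C2 at 1.53 Å at the product end of the path and C7-C9 at 1.56 Å.

Next question: how far have the bonds come? A note on terms: by bond order is meant the Wiberg bond order in the IAO basis, by charge the IAO charge, at B3LYP-D3(BJ)/def2-SVP. In the calculation C6-C2 stands at 49% of its change in bond order at the transition state, and C7-C9 stands at 17% of its change in bond order. Across both, the two forming bonds have made 33% of their change in bond order on average. The same analysis returns a synchronicity of 0.51 at the transition state. Where the saddle point sits on the path: the blind forecast that the transition state would be early holds: this is an early transition state.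

Charge flow between the two molecules is worth writing down too: partner A has given up 0.20 e of charge at the transition state, and partner B has taken up 0.20 e of charge at the transition state.

Finally the energies. Convention for these notes: energies are given in free energy (low modes after Grimme, 1 M) at ωB97M-V/def2-TZVP//B3LYP-D3(BJ)/def2-SVP in the gas phase, unless something else is named, and a barrier is counted from the separated molecules. The ring closure comes with a -25.6 kcal/mol reaction energy in free energy (low modes after Grimme, 1 M) between the separate, relaxed molecules of the two sides at ωB97M-V/def2-TZVP//B3LYP-D3(BJ)/def2-SVP in the gas phase. Splitting the electronic barrier into parts, the electronic distortion energy of partner B at B3LYP-D3(BJ)/def2-SVP in the gas phase, 10.5 kcal/mol, is smaller than that of partner A, 15.0 kcal/mol. Set against these is an electronic interaction energy of -18.8 kcal/mol between the two distorted partners at the transition state at B3LYP-D3(BJ)/def2-SVP in the gas phase. The number I care about for calibration is a barrier in free energy (low modes after Grimme, 1 M) above the separated molecules at ωB97M-V/def2-TZVP//B3LYP-D3(BJ)/def2-SVP in the gas phase that comes to 27.8 kcal/mol. As for the height, the blind forecast of 24.0 kcal/mol for the barrier in free energy (low modes after Grimme, 1 M) above the separated molecules at ωB97M-V/def2-TZVP//B3LYP-D3(BJ)/def2-SVP in the gas phase lies 3.8 kcal/mol under the calculated value.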